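What happens, bond by bond and in energy, when the diazo compound and the thiocarbonyl compound of this step react?

The reactant end holds both partners, and the step as drawn is `COC(=O)[CH:2]=[N+:7]=[N-:9].CC[C:1](C)=[S:4]>>CC[C@:1]1(C)[N:9]=[N:7][C@@H:2](C(=O)OC)[S:4]1`. The step drawn here, read from left to right, is a 1,3-dipolar cycloaddition of a diazo compound to a thiocarbonyl group.

On the left, `COC(=O)[CH:2]=[N+:7]=[N-:9]` has C2 bonded to the ester group, to one hydrogen and to N7. N7 carries the formal positive charge and is bonded to N9, which carries the formal negative charge. In `CC[C:1](C)=[S:4]`, C1 bears a methyl and an ethyl group and is double-bonded to S4. The product `CC[C@:1]1(C)[N:9]=[N:7][C@@H:2](C(=O)OC)[S:4]1` has a ring of five atoms, running C1, N9, N7, C2, S4. In that ring C1 keeps its methyl and ethyl groups, C2 keeps the ester group and its hydrogen, and S4 is bonded to both carbons. Two bonds form, C2-S4 and N9-C1. C2-N7 drops to a single bond, and S4-C1 drops to a single bond.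

The energies of this answer share one convention: barriers are counted from the complex of the two partners; unless something else is named they are given in electronic energy, in the gas phase, at B3LYP-D3(BJ)/def2-SVP. For the bonds, bond orders are Wiberg bond orders in the IAO basis and charges are IAO charges.

The atoms to watch on the path are C2 with S4 and N9 with C1: at 3% of the stretch of the path in which the bonds change the electronic energy at B3LYP-D3(BJ)/def2-SVP in the gas phase is 6.8 kcal/mol above the complex of the two partners, with C2-S4 at 2.87 Å (bond order 0.05), N9-C1 at 2.64 Å (0.06).

Where does the transition state lie? The transition state comes at 46% of the stretch of the path in which the bonds change.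

How high does it stand? The calculation gives a 14.8 kcal/mol barrier in electronic energy above the complex of the two partners at B3LYP-D3(BJ)/def2-SVP in the gas phase. Beside it stands a 16.7 kcal/mol barrier in electronic energy above the complex of the two partners at ωB97M-V/def2-TZVP//B3LYP-D3(BJ)/def2-SVP in the gas phase.

How far have the bond changes come at this structure? Judged by how far the bond changes have come at the transition state, 35% on average (under 40% early, over 60% late), the transition state is early; the per cent of the stretch says where it lies on the way, which is another measure. The reacting atoms form a ring of five atoms at the transition state, and the ester group on C2 is s-cis, with its carbonyl oxygen on the same side of its bond to C2 as the double bond C2-N7.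

Which of the two new bonds has come further at the transition state? N9-C1 and C2-S4 are about equally far along at the transition state.

Do the two new bonds change together or one after the other? Along the path C2-S4 and N9-C1 change together.

At what point of the stretch is each of them half changed? C2-S4 is half changed at 56% of the stretch of the path in which the bonds change, and N9-C1 is half changed at 56% of that stretch.

The path runs in one stage.

The atoms to look at next are again C2, S4, N9 and C1: at 97% of the stretch of the path in which the bonds change the electronic energy at B3LYP-D3(BJ)/def2-SVP in the gas phase is 9.7 kcal/mol below the complex of the two partners, with C2-S4 at 1.95 Å (bond order 0.90), N9-C1 at 1.56 Å (0.92).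

The point at 97% of that stretch is not the path's end: its energy stands 4.8 kcal/mol above the minimum at the product end of the path. Computed over the whole path, the step has a -14.5 kcal/mol reaction energy in electronic energy between the minima at the two ends of the path at B3LYP-D3(BJ)/def2-SVP in the gas phase. On the same geometries the more reliable ωB97M-V/def2-TZVP gives this step a reaction energy of -21.8 kcal/mol.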